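`CC(C)(C)[N:8]=[N+:9]=[N-:3].C/[CH:7]=[CH:2]\C=O`

Notes on one swapped group. The azide carries either a tert-butyl group or a trimethylsilyl group on N8, while N9 in the middle and N3 at the far end carry no group at all. On the alkene, C7 bears a methyl group and C2 bears the aldehyde group. The tert-butyl member as drawn: `CC(C)(C)[N:8]=[N+:9]=[N-:3].C/[CH:7]=[CH:2]\C=O>>CC(C)(C)[N:8]1[N:9]=[N:3][C@@H:2](C=O)[C@H:7]1C`. The trimethylsilyl member takes `C[Si](C)(C)N=[N+]=[N-]` as its azide, with the same alkene, `C/C=C\C=O`.

Two bonds form, N8-C7 and N3-C2, and the new ring closes through N8, N9, N3, C2 and C7, five atoms as drawn. C7-C2 drops to a single bond, and so does N8-N9. The swap therefore stands directly on a reacting atom: N8 takes a new bond, and the atom attached to it is carbon in one member and silicon in the other. The methyl group on C7 ends up next door in the ring.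

The forecaster reasoned that the silicon-nitrogen bond would be longer than the carbon-nitrogen bond and would hold the three methyls farther from N8 and from the methyl on C7. It reasoned that the tert-butyl group would press on that corner of the transition state more tightly. The forecaster argued that more electropositive silicon would push more electron density onto N8 and would raise the donor orbital of the azide. It expected that orbital to interact more strongly with the alkene bearing the aldehyde. The forecaster thought the silyl group would also soften the azide against bending. The forecaster expected the trimethylsilyl azide to have the lower barrier by a moderate margin.

Here the level is ωB97M-V/def2-TZVP//B3LYP-D3(BJ)/def2-SVP in the gas phase, energies are told in electronic energy and a barrier is measured from the separated molecules, save where something else is named. The blind forecast that the trimethylsilyl member would have the lower barrier does not hold: the barrier in electronic energy above the separated molecules at ωB97M-V/def2-TZVP//B3LYP-D3(BJ)/def2-SVP in the gas phase for the tert-butyl member, 17.1 kcal/mol, is lower than that for the trimethylsilyl member, 18.9 kcal/mol. On the size of the gap, the blind forecast of 2.5 kcal/mol for the gap by which the trimethylsilyl member would lie below the other, both barriers taken in electronic energy above the separated molecules at ωB97M-V/def2-TZVP//B3LYP-D3(BJ)/def2-SVP in the gas phase, came out 4.3 kcal/mol too large.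

Back to the molecules: the barrier in electronic energy above the separated molecules at ωB97M-V/def2-TZVP//B3LYP-D3(BJ)/def2-SVP in the gas phase of the tert-butyl member lies 1.8 kcal/mol below that of the trimethylsilyl member.

Now the two transition states, one question at a time. Bond orders are Wiberg bond orders in the IAO basis and charges are IAO charges, at B3LYP-D3(BJ)/def2-SVP. The place to look at the start is N8, the atom that carries the swap. In the calculation, the charge on N8 at the transition state of the tert-butyl member, -0.19 e, is more positive than that at the transition state of the trimethylsilyl member, -0.41 e.

Next come the two forming bonds, N8-C7 and N3-C2, and the remaining ring atoms. The two members are about the same in the share of its change in bond order that N8-C7 has made, the share of its change in bond order that N3-C2 has made, the charge on N3, the charge on C7 and the charge on C2, all at the transition state.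

Then the far end of the step, with the ring closed in both members: the reaction energy in electronic energy between the separate, relaxed molecules of the two sides at ωB97M-V/def2-TZVP//B3LYP-D3(BJ)/def2-SVP in the gas phase for the trimethylsilyl member, -21.6 kcal/mol, is higher than that for the tert-butyl member, -25.5 kcal/mol.

Finally, back to the barriers: the barrier in electronic energy above the separated molecules at B3LYP-D3(BJ)/def2-SVP in the gas phase for the trimethylsilyl member, 13.8 kcal/mol, is higher than that for the tert-butyl member, 12.3 kcal/mol.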